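I start with the neighbours of the moving bond. At one end sits a benzimidazole carrying a cyclohexyl ring on a nitrogen. At the other end sits a fluorinated benzene ring. Now I look at the whole drawing.

`CC(=O)NC(=O)c1ccc(-c2ccc(Cl)cc2)c(COc2c[c:2]([F:7])[c:4](-[c:6]3[n:8](C4CCCC[CH2:3]4)c4ccc(C(=O)O)cc4[n:9]3)[cH:5]c2)c1`

The moving part is C6-C4, the bond from the imidazole carbon to the fluorinated ring. I trace the rest of the molecule too. The benzene half of the benzimidazole holds a carboxylic acid. The fluorinated ring holds an oxygen, and that oxygen leads through a methylene to a further benzene ring. That ring carries a chlorophenyl group and an acetylated amide. What happens here is a rotation about the bond between two aromatic rings, by way of the flat form. Of the four atoms beside the axis, N9 is bare, N8 bears a branched alkyl carbon, C5 bears a hydrogen and C2 bears a fluorine. At the top of the barrier N8 faces C5 and N9 faces C2. The other way through the plane, with N8 facing C2, was not computed.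

Before any calculation, I reason from the drawing alone. The cyclohexyl group meets only a hydrogen in this passage, yet I still see trouble: its branched carbon lies almost in the benzimidazole plane, and its hydrogens, including the type named H3, press against H5. The nitrogen substituent can splay outward and the bonds can bend, and I think this relieves part of that pressure but not all of it. On the other side, I picture F7 and the electrons on N9, both electron rich, pushing apart when forced together, and I give that push the edge over any weak attraction around H5. The two rings gain something from lying in one plane, but I judge that gain a minor one beside the pressure. I picture a start with the rings well out of one plane and the cyclohexyl group lying against the face of the fluorinated ring, and I foresee a moderate barrier. The distant benzyl ether and carboxylic acid I treat as spectators.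

Now I open the calculation. Gas phase and electronic energy hold throughout, and the start of the turn is the zero. The numbers come from OrbMol v2, a neural network potential that learned from ωB97M-V/def2-TZVPD calculations; only one starting conformer was followed. How tall is the climb? I read a climb of 7.9 kcal/mol to the saddle point. The forecast of 6.0 kcal/mol for the barrier was 1.9 kcal/mol too low. I turn to the end of the path. Counted from the start, the final form is 1.1 kcal/mol higher. The same profile gives a barrier of 6.8 kcal/mol for the way back.

Next I follow the rings through the turn. How do they stand at each stage? The angle between the two ring planes reads 3° at the top of the barrier, against about 85° in the starting form and about 55° in the final form. On the twist at the start the forecaster said 50°, which is about 35° too narrow. The dihedral angle N8-C6-C4-C2 is -178° at the top of the barrier. C6-C4 keeps the value 1.48 Å from start to end.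

Where do the atoms come nearest? At the top of the barrier H3···H5 is down to 1.88 Å. The nearest approach on the other side is N9···F7 at 2.59 Å. I finish with the angle at the ring carbon. The angle C6-C4-C5 reads 125° at the top of the barrier, against 121° in the starting form and 123° in the final form.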